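The forecaster judged that the aldehyde carbonyl in `C[C:2](=[CH2:6])[C:9](F)=[CH2:3].c1coc([CH:1]=[O:8])n1>>C[C:2]1=[C:9](F)[CH2:3][O:8][C@H:1](c2ncco2)[CH2:6]1` should be a modest partner for a plain diene. The step drawn here, read from left to right, is a hetero-Diels-Alder reaction of a diene with a heterodienophile. Partner A is `[CH2:6]=[C:2](C)[C:9](=[CH2:3])F`, which bears C2, C3, C6 and C9, and partner B is `[O:8]=[CH:1]c1ncco1`, which bears C1 and O8. The aldehyde carbon C1 bears the oxazole ring and is double-bonded to O8. In partner A the chain of four carbons runs C6, C2, C9, C3: C2 carries the methyl group, C9 carries the fluorine, and C6 and C3 are the two methylene ends. Two bonds form, C6-C1 and C3-O8, and they close a six-membered ring of C2, C9, C3, O8, C1 and C6. As drawn, C1-O8 drops to a single bond, C6-C2 and C9-C3 drop to single bonds, and C2-C9 rises to a double bond. The fluorine and the methyl group end up on that ring double bond, and the oxazole ring stays on C1.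

The forecaster reasoned that the oxazole ring should pull some density from the carbonyl. It expected that pull to trim the barrier a little against a plain aldehyde. The forecaster reasoned that the fluorine on C9 and the methyl group on C2 should make C6 a richer end than C3. The forecaster judged C1 the electrophilic end of the carbonyl. It expected C6-C1 to be well advanced at the transition state. The forecaster reasoned that C3-O8 should trail and stay long. It argued that a weakly nucleophilic oxygen meeting a carbon drained by the adjacent fluorine would bond slowly. The forecaster pictured one bond partly formed and the other barely begun. It expected the carbonyl to be largely intact, and the forecaster judged the transition state early.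

The transition state examined here is the exo one, and its reacting atoms form a ring of six atoms. How close do the reacting atoms come at that point? For the new carbon-carbon bond, the optimised structure has a C6-C1 distance of 2.10 Å at the transition state. The forecast of 2.05 Å for C6-C1 proved 0.05 Å too short, which counts as a hit. For the new carbon-oxygen bond, the same structure has a C3-O8 distance of 1.96 Å. The forecast of 2.55 Å for C3-O8 proved 0.59 Å too long. The path then carries on to a C6-C1 distance of 1.55 Å at the product end of the path and a C3-O8 distance of 1.42 Å.

How far have these bonds come at the saddle point? The bond orders are of Wiberg's kind, in the IAO basis and the charges are IAO charges, at B3LYP-D3(BJ)/def2-SVP. The calculation finds a bond order of 0.44 for C6-C1 at the transition state and a bond order of 0.41 for C3-O8. C6-C1 has made 45% of its change in bond order, and C3-O8 has made 42% of its change in bond order. The two forming bonds have made 44% of their change in bond order on average. The blind forecast that the transition state would be early does not hold: the transition state is central. Along the path the bonds change in one stage, and along the path C6-C1 and C3-O8 change together.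

What remains of the drawn double bonds at that point? The saddle point has a bond order of 1.36 for C2-C9 at the transition state, a bond order of 1.39 for C6-C2 and a bond order of 1.40 for C9-C3. The carbonyl stands at a bond order of 1.40 for C1-O8.

Which way do the electrons go? On the orbital side, the gap from the HOMO of partner A to the LUMO of partner B at B3LYP-D3(BJ)/def2-SVP, 4.2 eV, is smaller than the gap from the HOMO of partner B to the LUMO of partner A at B3LYP-D3(BJ)/def2-SVP, 6.6 eV. On the side of charge, partner A has given up 0.25 e of charge at the transition state, and partner B has taken up 0.25 e of charge at the transition state.

Energies come next, and energies are given in electronic energy at M06-2X/def2-TZVP//B3LYP-D3(BJ)/def2-SVP in the gas phase and a barrier is counted from the separated molecules, unless something else is named. How is the work of reaching the saddle point shared between the two molecules? The electronic distortion energy of partner B at B3LYP-D3(BJ)/def2-SVP in the gas phase, 12.9 kcal/mol, is smaller than that of partner A, 27.2 kcal/mol. Against that cost stands an electronic interaction energy of -19.5 kcal/mol between the two distorted partners at the transition state at B3LYP-D3(BJ)/def2-SVP in the gas phase. The step as a whole comes with a reaction energy of -27.6 kcal/mol at M06-2X/def2-TZVP//B3LYP-D3(BJ)/def2-SVP in the gas phase, in electronic energy, between the separate, relaxed molecules of the two sides. For the climb itself, in the calculation, with the saddle point and the minima on both sides kept as optimised at B3LYP-D3(BJ)/def2-SVP, the barrier in electronic energy above the separated molecules in the gas phase comes to 20.5 kcal/mol at B3LYP-D3(BJ)/def2-SVP, 27.1 kcal/mol at B3LYP/6-31G(d), 19.8 kcal/mol at B3LYP-D3(BJ)/6-31G(d), 24.1 kcal/mol at ωB97X-D/def2-SVP and 25.9 kcal/mol at M06-2X/def2-TZVP. The blind forecast of 23.5 kcal/mol for the barrier in electronic energy above the separated molecules at M06-2X/def2-TZVP//B3LYP-D3(BJ)/def2-SVP in the gas phase proved 2.4 kcal/mol too low.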